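Problem. Consider the addition `C[C:8](=[O:2])[NH:1][CH2:11][OH:5].[NH:3]=[CH2:10]>>C[C:8]([OH:2])([NH:3][CH3:10])[NH:1][CH:11]=[O:5]`, in which two molecules give one. What follows is electronic energy at B3LYP-D3/TZVP in the gas phase wherever nothing else is named, with each barrier counted from the separate reactants, each as the data set optimised it on its own. The energies are the RGD1 data set's own, at B3LYP-D3/TZVP; the set assigned the saddle point to this reaction with a trained classifier and reports no path followed from it at a DFT level; bond orders and charges are ours, at B3LYP-D3(BJ)/def2-SVP on the data set's geometries. How high is the barrier, and where between the two sides does the transition state stand?

Solution. The reactants are `C[C:8](=[O:2])[NH:1][CH2:11][OH:5]`, an amide whose nitrogen N1 carries a hydroxymethyl group, and the imine `[CH2:10]=[NH:3]`. The product is `[CH3:10][NH:3][C:8](C)([OH:2])[NH:1][CH:11]=[O:5]`. Setting the labelled structures side by side gives the list of changes. Three bonds are new in the product: C8-N3 forms between the amide carbon and the imine nitrogen, O2-H5 forms at the former carbonyl oxygen, and C10-H11 forms at the imine carbon. Two bonds of the hydroxymethyl group are absent in the product: C11-H11 breaks and O5-H5 breaks. C11-O5 rises to a double bond, so the hydroxymethyl group has become a formyl group on N1. C8-O2 drops to a single bond. C10-N3 drops to a single bond. Two hydrogens therefore change hands, H11 from carbon to carbon and H5 from oxygen to oxygen, and the reacting atoms C8, O2, H5, O5, C11, H11, C10 and N3 close a ring of eight at the saddle point.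

What remains open is how the five forming and breaking bonds share the change at that saddle point. By bond order is meant the Wiberg bond order in the IAO basis, by charge the IAO charge, at B3LYP-D3(BJ)/def2-SVP on the data set's geometries. How does the geometry look? The calculation gives 1.23 Å for C10-H11 and 1.63 Å for O2-H5 and 2.14 Å for C8-N3 and 1.59 Å for C11-H11 and 1.01 Å for O5-H5 at the transition state. How far has the transfer of H11 come? On the two bonds to this hydrogen: C11-H11 has made 71% of its change in bond order, and C10-H11 has made 69% of its change in bond order. And the transfer of H5? Here O5-H5 has made 17% of its change in bond order, and O2-H5 has made 16% of its change in bond order. Where does the heavy-atom bond stand between these pairs? For it, C8-N3 has made 33% of its change in bond order. Comparing it with the hydrogen transfers, C10-H11 is further along than C8-N3 at the transition state, while at the transition state, C8-N3 is further along than O2-H5. What charge does H11 carry in this picture? The calculation gives 0.07 e on H11 at the transition state, next to 0.35 e on H5.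

Which position does this give the transition state as a whole? Over the five bonds, on average the several forming and breaking bonds stand at 41% of their change in bond order, and the transition state is central.

How high is the climb? The calculation gives a barrier of 41.8 kcal/mol in electronic energy at B3LYP-D3/TZVP in the gas phase (above the separate reactants, each as the data set optimised it on its own). What does the reaction yield overall? The calculation gives a reaction energy of -19.6 kcal/mol in electronic energy at B3LYP-D3/TZVP in the gas phase (between the molecules of the two sides, each as the data set optimised it on its own). For the way back the calculation gives a 61.4 kcal/mol reverse barrier in electronic energy at B3LYP-D3/TZVP in the gas phase (above the product as the data set optimised it on its own).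

In short: a barrier of 41.8 kcal/mol in electronic energy at B3LYP-D3/TZVP in the gas phase (above the separate reactants, each as the data set optimised it on its own); a central transition state.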